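`O=c1o[cH:3][cH:1][cH:8][c:9]1C(F)(F)F.[CH:2]#[CH:6]>>O=C1O[C@H:3]2[CH:1]=[CH:8][C@:9]1(C(F)(F)F)[CH:2]=[CH:6]2`

`O=c1o[cH:3][cH:1][cH:8][c:9]1C(F)(F)F.c1csc([C:6]#[CH:2])c1>>O=C1O[C@H:3]2[CH:1]=[CH:8][C@:9]1(C(F)(F)F)[CH:2]=[C:6]2c1cccs1`

Read from left to right, both reactions drawn here are of one class: each is a Diels-Alder reaction of a 2-pyrone with an alkyne.

Both the hydrogen member and the 2-thienyl member start from one and the same pyrone, a six-membered ring of five carbons and one oxygen. From the ring oxygen the ring runs through C3, C1 and C8 to C9, and it closes through a carbonyl carbon. C3 carries a hydrogen and is bonded to the ring oxygen; C9 carries the trifluoromethyl group and is bonded to the carbonyl carbon. The diene is the chain C3, C1, C8, C9, with double bonds drawn at C1-C3 and C9-C8. The alkyne has its triple bond at C2-C6, and C2 carries a hydrogen in both members.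

In both reactions two new bonds form, C9-C2 and C3-C6, and no bond breaks as drawn. C1-C3 and C9-C8 each drop to a single bond, C8-C1 rises to a double bond, and C2-C6 stands as a double bond in the product.

The one group that is changed sits on C6: a hydrogen in the hydrogen member, and in the 2-thienyl member a five-membered sulfur ring joined through the carbon beside its sulfur. C6 is an atom that gains a bond, so the group stands directly on a reacting atom.

Each product is a bridged bicycle with C3 and C9 as bridgeheads. Three bridges of two atoms link them: C8-C1, C2-C6, and the ring oxygen with the carbonyl carbon.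

No lower barrier is named where the two lie within 1.0 kcal/mol; all barriers here are electronic energies in the gas phase; the zero of both barriers is the separated molecules; the geometries come from B3LYP-D3(BJ)/def2-SVP for both levels.

The hydrogen member's barrier stands at 17.9 kcal/mol and the 2-thienyl member's at 18.3 kcal/mol at B3LYP-D3(BJ)/def2-SVP; the gap, 0.4 kcal/mol, is too close to call.

At B3LYP-D3(BJ)/def2-TZVP one finds a barrier of 21.5 kcal/mol for the hydrogen member and of 22.6 kcal/mol for the 2-thienyl member: the two lie 1.1 kcal/mol apart, and the hydrogen member has the lower barrier.

From B3LYP-D3(BJ)/def2-SVP to B3LYP-D3(BJ)/def2-TZVP the hydrogen member's barrier moves by +3.6 kcal/mol and the 2-thienyl member's by +4.3 kcal/mol; the 2-thienyl member's barrier less the hydrogen member's makes a gap of +0.4 kcal/mol before the change and of +1.1 kcal/mol after, a move of 0.7 kcal/mol.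

With 533 pairs of 315 reactions of this class counted, a single barrier moves by a median of 3.7 kcal/mol, the gap of a pair by a median of 0.5 kcal/mol, signs left aside; eight of ten gaps stay within 1.0 kcal/mol; the order that is called at B3LYP-D3(BJ)/def2-SVP, in 344 pairs, stands at B3LYP-D3(BJ)/def2-TZVP in 296, is turned round in none and is too close to call in 48; this pair is among those counted.

For a further pair of this class, the gap at B3LYP-D3(BJ)/def2-SVP carries over to B3LYP-D3(BJ)/def2-TZVP as it is, within 1.0 kcal/mol in eight cases of ten; against a gap's 0.5 kcal/mol, a barrier's own median move is 3.7 kcal/mol: twice as much or more; how true either level is lies outside these numbers.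

This pair's own move of the gap, 0.7 kcal/mol, lies within the 1.0 kcal/mol that covers eight cases of ten; too close to call at B3LYP-D3(BJ)/def2-SVP, the pair's order is called at B3LYP-D3(BJ)/def2-TZVP: the hydrogen member has the lower barrier.

How often such an estimate holds was counted on some computed cases of the class; for further cases it may hold less often.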